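Student: Which bonds change in `[c:6]1c2[C@]34C(OC[C@]([C@@H]3OC)(O)Cc2cc(c1OC[CH:2]=[CH2:5])O)=CC(=O)C=C4>>C1(=O)C=C2OC[C@]3([C@@H]([C@@]2(c2c(cc(c4[c:6]2[CH2:5][CH:2]CO4)O)C3)C=C1)OC)O`, and what is the barrier?

Tutor: Take the bonds first, reading them off the drawing. C5-C6 forms, and that is the new bond. C5-C2 becomes single. No bond breaks outright in the drawing. The drawing shows a six-membered ring closure by an aryl radical on an allyl group.

Now look at what sits around the reacting atoms. In the reactant, C6 is the carbon of the benzene ring that carries the unpaired electron, and it bears no hydrogen. One ring neighbour of C6 bears the oxygen of the allyl ether. The other ring neighbour is bonded to a quaternary carbon of the fused ring system. A hydroxy group stands on the ring carbon beyond the one with the ether oxygen. C5 is the terminal methylene of the allyl group. C2 is the other carbon of the double bond, and a methylene links it to the ether oxygen. In the product, C2 carries the unpaired electron and one hydrogen.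

Two questions are open. How close do C5 and C6 come at the transition state, and how far has C5-C2 stretched there? The calculation finds C5-C6 of length 2.30 Å at the saddle point and C5-C2 at 1.35 Å at the transition state. For comparison, the optimised structure on the reactant side has a C5-C2 separation of 1.32 Å at the path's reactant end. On the other side lie C5-C6 at 1.51 Å at the product end and C5-C2 at 1.49 Å at the path's end.

What remains is the energy: how high is the climb, and where does the step finish? A neural network potential named OrbMol v2 yielded the coordinates and energies. Throughout, gas-phase free energy (1 atm, 298 K, low modes after Grimme) is meant, counted from the starting minimum. The climb comes out as an 8.1 kcal/mol barrier. For the whole step, the calculation reports a reaction energy of -31.0 kcal/mol, from start to end of the path. One starting conformer lies behind the barrier. The potential aims to copy ωB97M-V/def2-TZVPD.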